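Bonds to make and break, read off `[N-:9]=[N+:3]=[O:5].c1ccc([C:1]#[CH:8])nc1>>c1ccc(-[c:1]2[o:5][n:3][n:9][cH:8]2)nc1`: O5-C1 and N9-C8 form, and none breaks outright. The step drawn here, read from left to right, is a 1,3-dipolar cycloaddition of nitrous oxide to an alkyne. Nitrous oxide is `[N-:9]=[N+:3]=[O:5]`, a chain of three atoms. N3 stands in the middle with the formal plus charge, N9 at one end with the formal minus charge, and O5 at the other end with no formal charge. N3 is drawn with a double bond to each neighbour. The alkyne is `c1ccc([C:1]#[CH:8])nc1`: a six-membered pyridine ring with an ethynyl group on the ring carbon next to the ring nitrogen. C1 is the alkyne carbon joined to that ring carbon, and C8 is the terminal alkyne carbon, with one hydrogen. O5-N3 drops to a single bond. C1-C8 drops from a triple to a double bond. New in the product `c1ccc(-[c:1]2[o:5][n:3][n:9][cH:8]2)nc1` is a five-membered ring: C1 now bears O5 beside the pyridine ring, C8 bears N9 beside its hydrogen, and both formal charges are gone. Geometries from B3LYP-D3(BJ)/def2-SVP; on them electronic energies in the gas phase, barriers from the separated molecules. This step's barrier reads 22.9 kcal/mol at B3LYP-D3(BJ)/def2-SVP and 28.5 kcal/mol at ωB97M-V/def2-TZVP, a move by +5.6 kcal/mol. In its class the 119 steps computed alike have a median move of +5.5 kcal/mol; between +5.1 kcal/mol and +5.8 kcal/mol fall eight of ten moves: this step lies inside that span. For a next step computed alike, put the ωB97M-V/def2-TZVP barrier at the B3LYP-D3(BJ)/def2-SVP barrier plus the class's median, allowance 0.4 kcal/mol: the sum lay that near in eight of ten or more of the steps counted. This step's own barriers, 22.9 kcal/mol at B3LYP-D3(BJ)/def2-SVP and 28.5 kcal/mol at ωB97M-V/def2-TZVP, differ by 5.6 kcal/mol; the sum with the median is 28.4 kcal/mol, 0.1 kcal/mol the distance left: within the allowance. The 119 steps counted include this step.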